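On seeing the structures, the forecaster reasoned that one molecule would offer a carbon end and an oxygen end. The reaction as drawn is `C1CC1[C:2](C1CC1)=[S+:4][O-:1].FC(F)(F)[C:5]#[CH:9]>>FC(F)(F)[C:5]1=[CH:9][C:2](C2CC2)(C2CC2)[S:4][O:1]1`. As drawn, from left to right, this step is a 1,3-dipolar cycloaddition of a sulfine (a thiocarbonyl oxide) to an alkyne. Partner A is `[O-:1][S+:4]=[C:2](C1CC1)C1CC1`, which bears O1, C2 and S4, and partner B is `[CH:9]#[C:5]C(F)(F)F`, which bears C5 and C9. S4 stands between C2 and O1, with a formal positive charge on sulfur and a formal negative charge on oxygen. C2 bears two cyclopropyl groups, C5 bears the trifluoromethyl group and C9 bears the hydrogen of the alkyne. C2-C9 and O1-C5 are new bonds, and they close a ring of five atoms: O1, S4, C2, C9 and C5. C2-S4 drops to a single bond, and C9-C5 drops to a double bond.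

What has to be known first is how long each new bond is at the saddle point. The forecaster reasoned that the cyclopropyl groups would feed electron density to C2 and make it the more nucleophilic end of the dipole. It reasoned that the trifluoromethyl group would make C9 the more electrophilic carbon of the alkyne. C2-C9 should then be the shorter of the two forming bonds, though still not very short. O1-C5 should stay considerably longer, with a less nucleophilic oxygen reaching for the carbon that bears the trifluoromethyl group.

The second question is how high the climb from the complex of the two partners is. A sulfine meeting such an alkyne should be a favourable pairing. Sulfines should be moderately stabilized dipoles and alkynes somewhat reluctant partners, and the forecaster concluded that the barrier would come from weighing these two pulls. The third question is how far along the path the saddle point stands. The step should release plenty of energy, and the forecaster inferred that the transition state would come early with both forming bonds still long.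

Now to the calculation. Does a saddle point connect the two ends? The calculation locates one with a single imaginary frequency of 445i cm-1. The path runs in one stage. Which atoms carry that motion? Of the stretching of the two forming bonds in the imaginary mode, C2-C9 makes up 51%, and of the stretching of the two forming bonds in the imaginary mode, O1-C5 makes up 49%.

Now the lengths, starting at the carbon end. The finished ring holds C2-C9 at 1.52 Å at the product end of the path, and the saddle point has C2-C9 at 2.29 Å at the transition state. The forecast of 2.25 Å for C2-C9 came out 0.04 Å too short, which counts as a hit. What of the oxygen end? Here the product carries O1-C5 at 1.36 Å at the product end of the path, and the transition state carries O1-C5 at 2.03 Å at the transition state. The forecast of 2.55 Å for O1-C5 came out 0.52 Å too long.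

Which measure says how far the bonding has come? The charges are IAO charges and the bond orders are of Wiberg's kind, in the IAO basis, at B3LYP-D3(BJ)/def2-SVP. The transition state carries a bond order of 0.31 for C2-C9 at the transition state and a bond order of 0.33 for O1-C5. The bonds within the partners carry a bond order of 1.26 for C2-S4, a bond order of 2.47 for C9-C5 and a bond order of 1.12 for O1-S4. How far does that take the two new bonds? C2-C9 has covered 31% of the way to its product bond order, and O1-C5 has covered 30% of the way to its product bond order. The two forming bonds have made 30% of their change in bond order on average. The blind forecast that the transition state would be early holds: the transition state is early.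

What do the frontier orbitals offer? The gap from the HOMO of partner A to the LUMO of partner B at B3LYP-D3(BJ)/def2-SVP, 5.7 eV, is smaller than the gap from the HOMO of partner B to the LUMO of partner A at B3LYP-D3(BJ)/def2-SVP, 7.2 eV. How much charge has passed between the partners at the saddle point? Partner A has given up 0.07 e of charge at the transition state, and partner B has taken up 0.07 e of charge at the transition state.

What does it cost to reach this geometry, and what comes back? The level is ωB97M-V/def2-TZVP//B3LYP-D3(BJ)/def2-SVP in the gas phase and the energies are given in electronic energy with zero-point energy, unless something else is named; a barrier is counted from the complex of the two partners. The 15.0 kcal/mol of electronic energy to distort partner A, the 10.7 kcal/mol of electronic energy to distort partner B and the electronic interaction energy of -13.5 kcal/mol between them add up to the barrier of 12.2 kcal/mol in electronic energy above the separated molecules at B3LYP-D3(BJ)/def2-SVP in the gas phase. The step as a whole comes to a reaction energy of -45.6 kcal/mol in electronic energy with zero-point energy between the minima at the two ends of the path at ωB97M-V/def2-TZVP//B3LYP-D3(BJ)/def2-SVP in the gas phase. And the climb from the complex? In the calculation the step has a 24.7 kcal/mol barrier in electronic energy with zero-point energy above the complex of the two partners at ωB97M-V/def2-TZVP//B3LYP-D3(BJ)/def2-SVP in the gas phase. The blind forecast of 15.0 kcal/mol for the barrier in electronic energy with zero-point energy above the complex of the two partners at ωB97M-V/def2-TZVP//B3LYP-D3(BJ)/def2-SVP in the gas phase came out 9.7 kcal/mol too low.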